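Question: how high is the barrier of `CC[N:5]=[N+:2]=[N-:7].COC(=O)C[C:6]#[CH:4]>>CC[n:5]1[n:2][n:7][c:6](CC(=O)OC)[cH:4]1`, and what kind of energy and starting point does that number stand for?

In `CC[N:5]=[N+:2]=[N-:7]` the ethyl group sits on N5, N7 is the bare end of the chain of three nitrogens, and N2 stands between them. In `[CH:4]#[C:6]CC(=O)OC` C4 is the terminal carbon of the triple bond and bears a hydrogen, while C6 carries a methylene group that leads on to the methyl ester group. Two new bonds, N5-C4 and N7-C6, form in the step. The product `CCn1cc(CC(=O)OC)nn1` carries a ring of five atoms.

The step drawn here, read from left to right, is a 1,3-dipolar cycloaddition of an azide to an alkyne.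

From these structures one would expect two unactivated partners. The forecaster reasoned that the ester group was too remote from C6 to conjugate with the triple bond. The forecaster reasoned that both linear partners would have to distort considerably to reach the transition state. It thought that little electronic stabilization would repay that cost. For the reaction energy, the forecaster argued that two pi bonds would be traded for two sigma bonds. It expected a further gain from the new ring.

Here the level is ωB97M-V/def2-TZVP//B3LYP-D3(BJ)/def2-SVP in the gas phase, energies are told in electronic energy and a barrier is measured from the separated molecules, save where something else is named. For this step the calculation gives a barrier that comes to 19.3 kcal/mol above the separated molecules, in electronic energy at ωB97M-V/def2-TZVP//B3LYP-D3(BJ)/def2-SVP in the gas phase. As for the height of this barrier, the blind forecast of 26.0 kcal/mol for the barrier in electronic energy above the separated molecules at ωB97M-V/def2-TZVP//B3LYP-D3(BJ)/def2-SVP in the gas phase proved 6.7 kcal/mol too high.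

The other kinds of energy follow in turn, all counted from the same zero. Zero-point energy brings a barrier that comes to 20.0 kcal/mol above the separated molecules, in electronic energy with zero-point energy at ωB97M-V/def2-TZVP//B3LYP-D3(BJ)/def2-SVP in the gas phase.

The next quantity is the heat taken up at constant pressure in passing from the starting molecules to the saddle point.

Its value here is a barrier that comes to 19.7 kcal/mol above the separated molecules, in enthalpy at ωB97M-V/def2-TZVP//B3LYP-D3(BJ)/def2-SVP in the gas phase. Free energy then brings a barrier that comes to 31.5 kcal/mol above the separated molecules, in free energy (harmonic, 1 atm) at ωB97M-V/def2-TZVP//B3LYP-D3(BJ)/def2-SVP in the gas phase. Going from electronic energy to free energy (harmonic, 1 atm) at B3LYP-D3(BJ)/def2-SVP in the gas phase raises the barrier, counted from the separated molecules, by 12.2 kcal/mol. Treating the low modes separately yields a barrier that comes to 32.7 kcal/mol above the separated molecules, in free energy (low modes after Grimme, 1 atm) at ωB97M-V/def2-TZVP//B3LYP-D3(BJ)/def2-SVP in the gas phase. The change of standard state yields a barrier that comes to 29.6 kcal/mol above the separated molecules, in free energy (harmonic, 1 M) at ωB97M-V/def2-TZVP//B3LYP-D3(BJ)/def2-SVP in the gas phase. Both treatments at once yield a barrier that comes to 30.8 kcal/mol above the separated molecules, in free energy (low modes after Grimme, 1 M) at ωB97M-V/def2-TZVP//B3LYP-D3(BJ)/def2-SVP in the gas phase.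

Every count up to here started from the separated molecules. The two partners also form a complex, and this minimum has a barrier that comes to 24.2 kcal/mol above the complex of the two partners, in electronic energy at ωB97M-V/def2-TZVP//B3LYP-D3(BJ)/def2-SVP in the gas phase. In free energy the same zero carries a barrier that comes to 24.2 kcal/mol above the complex of the two partners, in free energy (harmonic, 1 atm) at ωB97M-V/def2-TZVP//B3LYP-D3(BJ)/def2-SVP in the gas phase. Counted from the complex of the two partners the barrier in electronic energy at B3LYP-D3(BJ)/def2-SVP in the gas phase is 7.3 kcal/mol higher than counted from the separated molecules. The depth of the complex is no sharp number here: in a double-zeta basis close partners borrow each other's basis functions, and that lowers both the complex and the transition state by a few kcal/mol against the separated molecules.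

Where does the step lead? The path ends with a reaction energy that comes to -71.8 kcal/mol between the minima at the two ends of the path, in electronic energy at ωB97M-V/def2-TZVP//B3LYP-D3(BJ)/def2-SVP in the gas phase. The geometry method has a reaction energy that comes to -69.3 kcal/mol between the minima at the two ends of the path, in electronic energy at B3LYP-D3(BJ)/def2-SVP in the gas phase. The free molecules show a reaction energy that comes to -78.4 kcal/mol between the separate, relaxed molecules of the two sides, in electronic energy at ωB97M-V/def2-TZVP//B3LYP-D3(BJ)/def2-SVP in the gas phase. The blind forecast of -57.0 kcal/mol for the reaction energy in electronic energy between the separate, relaxed molecules of the two sides at ωB97M-V/def2-TZVP//B3LYP-D3(BJ)/def2-SVP in the gas phase proved 21.4 kcal/mol too high.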